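What sits on or next to the reacting atoms in `O=C1CC[N+:9](=[CH2:4])[N-:1]1.CC(=O)[C:8](C)=[CH2:5]>>CC(=O)[C@:8]1(C)[CH2:4][N:9]2CCC(=O)[N:1]2[CH2:5]1`?

As drawn, from left to right, this step is a 1,3-dipolar cycloaddition of an azomethine imine to an alkene.

The azomethine imine on the left is built on a five-membered ring of two nitrogens, two methylene carbons and a carbonyl carbon. N1 carries the negative charge and is bonded to N9 and to the ring carbonyl carbon. N9 carries the positive charge, is bonded to a ring methylene carbon and holds a double bond to C4, a methylene end outside the ring. In the alkene, C5 is a methylene end, and C8 bears a methyl group and an acetyl group.

Which bonds change between these atoms? C4-C8 forms, and N1-C5 forms. C4-N9 drops to a single bond, and C8-C5 drops to a single bond. The formal charges on N1 and N9 are absent from the product.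

What does the product contain? C4, C8, C5, N1 and N9 make up a new five-membered ring, fused to the old ring through the two nitrogens. C8 now carries four carbon substituents and is drawn with a defined configuration.

Every barrier here is an electronic energy at B3LYP-D3(BJ)/def2-SVP; a solvent model enters by single points alone, on the geometries optimised in the gas phase; a barrier is counted from the separated molecules. This step's numbers are for its exo transition state.

In a conductor-like polarizable continuum model of acetonitrile this step's barrier is 8.8 kcal/mol; in the SMD (solvation model based on density) continuum model of acetonitrile it is 7.9 kcal/mol, and the shift is -0.9 kcal/mol.

Taking the 247 counted steps of the class together, this change of model moves the barrier by -0.7 kcal/mol in the median; -1.2 kcal/mol to -0.4 kcal/mol covers eight of ten steps; this step belongs to those counted and lies within that span.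

As for a further step of this class, its barrier in the conductor-like model of acetonitrile less 0.7 kcal/mol stands for the one in the SMD model of acetonitrile; the margin that goes with the estimate is 0.5 kcal/mol (so far does the span reach from its median); no error of a continuum model is in that margin, only the spread of the shift; with 0.5 kcal/mol of margin on 0.7 kcal/mol, eight cases of ten share the sign of the shift, while its size runs from -1.2 kcal/mol to -0.4 kcal/mol.

With this step's own numbers the rule reads 8.8 kcal/mol less 0.7 kcal/mol, or 8.1 kcal/mol; computed in the SMD model of acetonitrile, the barrier is 7.9 kcal/mol, so that 0.2 kcal/mol lies between the two, inside the margin; with nothing taken off the gap would be 0.9 kcal/mol.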